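`C=C[C:7]#[N+:3][O-:2].C[C:6]1=[CH:9]CCC1=O`

The ring in which the bonds change has five atoms: C7, N3 and O2 from one molecule, C6 and C9 from the other. One molecule is a nitrile oxide, `C=C[C:7]#[N+:3][O-:2]`. Its carbon C7 is triple-bonded to N3, N3 carries the formal plus charge, and O2 at the end of the chain carries the formal minus charge. C7 also bears a vinyl group. The other molecule is a cyclopentenone, `C[C:6]1=[CH:9]CCC1=O`, a five-membered carbon ring with a ketone and one ring double bond. C6 is the double-bond carbon beside the carbonyl carbon, and it bears a methyl group. C9 is the other double-bond carbon: it bears one hydrogen and is joined to a ring methylene, and a second methylene links that one to the carbonyl carbon.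

Two bonds form between the molecules: C7-C6 forms between the nitrile oxide carbon and the methyl-bearing carbon, and O2-C9 forms between the oxygen and the carbon with the hydrogen. In the same step C7-N3 drops to a double bond and C6-C9 drops to a single bond. The product carries no formal charges as drawn.

The product is `C=C[C:7]1=[N:3][O:2][C@H:9]2CCC(=O)[C@@:6]12C`, with two five-membered rings. The rings share C6 and C9. The new ring runs from C7 to N3, O2, C9 and C6, and back to C7. The vinyl group stays on C7, beside the ring double bond to N3. The methyl group stays on C6, which now has four carbon neighbours: the methyl carbon, C7, C9 and the carbonyl carbon. C9 keeps its hydrogen and its methylene neighbour and now carries O2. The ketone stays in the old ring, right beside C6.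

As drawn, this reaction is a 1,3-dipolar cycloaddition of a nitrile oxide to an alkene; a card of that class is counted over 34 such reactions that we have computed ourselves, each with a path that joins its two ends; all of them pair a nitrile oxide with a cyclic enone, come from parent structures in which the group on the nitrile oxide's carbon and the group on the double-bond carbon beside the carbonyl carbon of the cyclopentenone are varied, and have 10 to 12 non-hydrogen atoms in all. At ωB97M-V/def2-TZVP//B3LYP-D3(BJ)/def2-SVP in the gas phase, all energies are electronic; a barrier counts from the separated molecules. Eight of ten barriers of the card lie between 8.8 kcal/mol and 15.0 kcal/mol; the median is 12.2 kcal/mol. As an estimate for a member left out, the median of the others has a mean absolute error of 2.3 kcal/mol; for 41% of the members it lies within two kcal/mol. For this reaction the estimate, the median of the other members, is 12.0 kcal/mol. The calculation gives a barrier of 12.3 kcal/mol. Among the card's barriers this one lies inside the span that holds eight of ten. At 0.3 kcal/mol too low, the estimate's miss is smaller than the card's mean error of 2.3 kcal/mol. At the saddle point, for C7-C6 eight of ten of the card's reactions have 2.11 Å to 2.26 Å, the card estimates 2.21 Å, and the calculation gives 2.21 Å; for O2-C9 eight of ten of the card's reactions have 2.16 Å to 2.56 Å, the card estimates 2.31 Å, and the calculation gives 2.20 Å. Judged by how far the bond changes have come, the transition state is early.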